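Notes on one ring closure in ten versions, reading the drawing before touching any energy.

The 4-bromophenyl member as drawn: `[CH2:9]=[N+:7]=[N-:2].Brc1ccc(C[C:1]#[CH:3])cc1>>Brc1ccc(C[C:1]2=[CH:3][N:2]=[N:7][CH2:9]2)cc1`. The partner `[CH2:9]=[N+:7]=[N-:2]` is a chain of three heavy atoms and is identical in all ten members. C9 is its methylene end, N7 is the middle atom with the formal plus charge, and N2 is the terminal atom with the formal minus charge. The other partner here is `[CH:3]#[C:1]Cc1ccc(Br)cc1`. Its C3 is the terminal alkyne carbon and bears one hydrogen. Its C1 is the inner alkyne carbon and bears a methylene group, which links it to the ring that varies.

Every member does the same thing as drawn. C9-C1 forms and N2-C3 forms, in the same step, and the reacting atoms form a ring of five atoms at the transition state. C9-N7 drops to a single bond. C1-C3, a triple bond in the reactant, stands as a double bond in the product. The methylene on C1 stays where it is and ends up as a substituent on the new ring.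

Now what differs. C3, N2, N7 and C9 look alike in all ten drawings, and C1 always bears that methylene. The variation begins on the far side of the methylene, in the ring it carries, and never touches a reacting atom directly. Four groupings can be read off.

Four members have a substituent on the ring carbon opposite the carbon that bears the methylene: 4-bromophenyl, 4-nitrophenyl, 4-fluorophenyl and 4-methylphenyl. Two have one ring carbon in between: 3-methoxyphenyl and 3-chlorophenyl. Two have a halogen directly next to the carbon that bears the methylene: 2-fluorophenyl, as in `C#CCc1ccccc1F`, and 2-chlorophenyl. The last two change the ring itself. The 3-pyridyl partner `C#CCc1cccnc1` has a ring nitrogen with one ring carbon in between. The oxazol-2-yl partner `C#CCc1ncco1` has a ring of five atoms, and the carbon that bears the methylene is bonded to both the ring nitrogen and the ring oxygen.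

Open questions for later me. How high is the barrier in each member? Does the place of the group on the ring matter, or the change of the ring itself? Which other quantity moves from member to member: the reaction energy, the progress of the new bonds, a length, the evenness of the bond changes?

Convention for these notes: unless something else is named, an energy here is an electronic energy at ωB97M-V/def2-TZVP on geometries from B3LYP-D3(BJ)/def2-SVP in the gas phase and a barrier is counted from the complex of the two partners.

Start with two groups opposite the methylene-bearing carbon: the barrier in electronic energy above the complex of the two partners at ωB97M-V/def2-TZVP//B3LYP-D3(BJ)/def2-SVP in the gas phase for the 4-bromophenyl member, 20.7 kcal/mol, and that for the 4-nitrophenyl member, 20.7 kcal/mol, are about the same. Now a pair from two different groupings: the barrier in electronic energy above the complex of the two partners at ωB97M-V/def2-TZVP//B3LYP-D3(BJ)/def2-SVP in the gas phase for the 4-fluorophenyl member, 20.7 kcal/mol, and that for the 3-chlorophenyl member, 20.7 kcal/mol, are about the same. Next, a halogen beside the methylene-bearing carbon goes against a ring nitrogen: the barrier in electronic energy above the complex of the two partners at ωB97M-V/def2-TZVP//B3LYP-D3(BJ)/def2-SVP in the gas phase for the 2-chlorophenyl member, 20.3 kcal/mol, and that for the 3-pyridyl member, 20.8 kcal/mol, are about the same. The other adjacent halogen goes against the methyl group: the barrier in electronic energy above the complex of the two partners at ωB97M-V/def2-TZVP//B3LYP-D3(BJ)/def2-SVP in the gas phase for the 4-methylphenyl member, 21.2 kcal/mol, is higher than that for the 2-fluorophenyl member, 19.8 kcal/mol. Two members remain. The calculation has a barrier for the 3-methoxyphenyl member of 21.7 kcal/mol in electronic energy above the complex of the two partners at ωB97M-V/def2-TZVP//B3LYP-D3(BJ)/def2-SVP in the gas phase. The ring of five atoms comes with a barrier for the oxazol-2-yl member of 20.0 kcal/mol in electronic energy above the complex of the two partners at ωB97M-V/def2-TZVP//B3LYP-D3(BJ)/def2-SVP in the gas phase. For the whole set, the calculation gives a range of 1.9 kcal/mol between the lowest and the highest value of the barrier in electronic energy above the complex of the two partners at ωB97M-V/def2-TZVP//B3LYP-D3(BJ)/def2-SVP in the gas phase in the series.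

Does the reaction energy change from member to member? Go through the groupings in turn. The two adjacent halogens come with a reaction energy for the 2-fluorophenyl member of -54.2 kcal/mol in electronic energy between the minima at the two ends of the path at ωB97M-V/def2-TZVP//B3LYP-D3(BJ)/def2-SVP in the gas phase and a reaction energy for the 2-chlorophenyl member of -53.7 kcal/mol in electronic energy between the minima at the two ends of the path at ωB97M-V/def2-TZVP//B3LYP-D3(BJ)/def2-SVP in the gas phase. The two changed rings show a reaction energy for the oxazol-2-yl member of -53.9 kcal/mol in electronic energy between the minima at the two ends of the path at ωB97M-V/def2-TZVP//B3LYP-D3(BJ)/def2-SVP in the gas phase and a reaction energy for the 3-pyridyl member of -52.6 kcal/mol in electronic energy between the minima at the two ends of the path at ωB97M-V/def2-TZVP//B3LYP-D3(BJ)/def2-SVP in the gas phase. With one ring carbon in between, there is a reaction energy for the 3-methoxyphenyl member of -51.9 kcal/mol in electronic energy between the minima at the two ends of the path at ωB97M-V/def2-TZVP//B3LYP-D3(BJ)/def2-SVP in the gas phase and a reaction energy for the 3-chlorophenyl member of -52.6 kcal/mol in electronic energy between the minima at the two ends of the path at ωB97M-V/def2-TZVP//B3LYP-D3(BJ)/def2-SVP in the gas phase. Opposite the methylene-bearing carbon, the methyl and nitro groups give a reaction energy for the 4-methylphenyl member of -52.5 kcal/mol in electronic energy between the minima at the two ends of the path at ωB97M-V/def2-TZVP//B3LYP-D3(BJ)/def2-SVP in the gas phase and a reaction energy for the 4-nitrophenyl member of -52.2 kcal/mol in electronic energy between the minima at the two ends of the path at ωB97M-V/def2-TZVP//B3LYP-D3(BJ)/def2-SVP in the gas phase. The bromine and fluorine in that same place give a reaction energy for the 4-bromophenyl member of -52.7 kcal/mol in electronic energy between the minima at the two ends of the path at ωB97M-V/def2-TZVP//B3LYP-D3(BJ)/def2-SVP in the gas phase and a reaction energy for the 4-fluorophenyl member of -52.8 kcal/mol in electronic energy between the minima at the two ends of the path at ωB97M-V/def2-TZVP//B3LYP-D3(BJ)/def2-SVP in the gas phase.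

Now the saddle point itself. How far have the two new bonds come? By bond order is meant the Wiberg bond order in the IAO basis, at B3LYP-D3(BJ)/def2-SVP. The transition state is early in all ten members. Take the drawing I started from: C9-C1 has covered 31% of the way to its product bond order at the transition state of the 4-bromophenyl member, and N2-C3 has covered 23% of the way to its product bond order. With a halogen beside the methylene-bearing carbon, C9-C1 has covered 30% of the way to its product bond order at the transition state of the 2-chlorophenyl member, and N2-C3 has covered 23% of the way to its product bond order. With a ring nitrogen, C9-C1 has covered 31% of the way to its product bond order at the transition state of the 3-pyridyl member, and N2-C3 has covered 24% of the way to its product bond order. As for the ring of five atoms, on average the two forming bonds stand at 27% of their change in bond order at the transition state of the oxazol-2-yl member.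

What about a distance at the saddle point? Three optimised structures from three groupings show N2-C3 measuring 2.36 Å, then N2-C3 measuring 2.34 Å at the transition state of the 3-methoxyphenyl member and N2-C3 measuring 2.33 Å at the transition state of the 4-bromophenyl member.

How evenly do the two new bonds change? Here those three members carry a synchronicity of 0.85 at the transition state of the oxazol-2-yl member, a synchronicity of 0.86 at the transition state of the 3-methoxyphenyl member and a synchronicity of 0.87 at the transition state of the 4-bromophenyl member.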